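`C[N:9](C)Cc1ccccc1F.N#C[CH2:6][Br:3]`

Let us start with what sits on the reacting atoms. N9 is a tertiary amine nitrogen, and it carries two methyl groups and a benzyl group. That benzyl group has a fluorine on the ring carbon next to the one bearing its methylene. C6 is a methylene carbon with a cyano group on one side and Br3 on the other. Here is the reaction as drawn on our board: `C[N:9](C)Cc1ccccc1F.N#C[CH2:6][Br:3]>>C[N+:9](C)(Cc1ccccc1F)[CH2:6]C#N.[Br-:3]`. Two bonds change: N9-C6 forms and C6-Br3 breaks. On the right-hand side N9 has a positive formal charge and Br3 stands alone as bromide.

The step drawn here, read from left to right, is a Menshutkin reaction (an amine with an alkyl halide).

Suppose we have only these structures, as a forecaster did. The forecaster pictured N9 attacking C6 from the back side as Br3 departed. It reasoned that the path would run in one stage with no intermediate. The forecaster expected the barrier to carry the cost of separating charge from a neutral pair, even in a polar medium. It thought that bromide would be a good leaving group and that the cyano group would stabilise negative character at C6. It concluded that C6-Br3 would begin to stretch before N9-C6 had formed much. The forecaster judged that the transition state would be central.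

We turn now to the calculation. What follows is electronic energy at B3LYP-D3(BJ)/ma-def2-SVP (with p functions on hydrogen) in a conductor-like polarizable continuum model of acetonitrile wherever nothing else is named, with each barrier counted from the complex of the two partners; the geometries were optimised in that medium too. Bond orders are Wiberg bond orders in the IAO basis.

We keep our eyes on N9-C6 and C6-Br3. 5% into the stretch of the path in which the bonds change, the electronic energy at B3LYP-D3(BJ)/ma-def2-SVP (with p functions on hydrogen) in a conductor-like polarizable continuum model of acetonitrile stands at 2.9 kcal/mol above the complex of the two partners; N9-C6 is 2.59 Å long (bond order 0.07), C6-Br3 is 2.08 Å long (0.85).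

Where does the transition state lie? The transition state comes at 40% of the stretch of the path in which the bonds change.

What do N9-C6 and C6-Br3 look like there? 40% into the stretch of the path in which the bonds change, the electronic energy at B3LYP-D3(BJ)/ma-def2-SVP (with p functions on hydrogen) in a conductor-like polarizable continuum model of acetonitrile stands at 8.6 kcal/mol above the complex of the two partners; N9-C6 is 2.24 Å long (bond order 0.31), C6-Br3 is 2.40 Å long (0.51).

The blind forecast that the transition state would be central does not hold: judged by how far the bond changes have come, the transition state is early.

How high is that saddle point? The calculation gives a barrier of 8.6 kcal/mol in electronic energy above the complex of the two partners at B3LYP-D3(BJ)/ma-def2-SVP (with p functions on hydrogen) in a conductor-like polarizable continuum model of acetonitrile. Beside it stands a barrier of 15.8 kcal/mol in electronic energy above the complex of the two partners at ωB97M-V/def2-TZVP//B3LYP-D3(BJ)/ma-def2-SVP (with p functions on hydrogen) in a conductor-like polarizable continuum model of acetonitrile.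

The blind forecast of 17.0 kcal/mol for the barrier in electronic energy above the complex of the two partners at B3LYP-D3(BJ)/ma-def2-SVP (with p functions on hydrogen) in a conductor-like polarizable continuum model of acetonitrile lies 8.4 kcal/mol over the calculated value.

Now the sequence. The blind forecast that C6-Br3 would change before N9-C6 along the path has the numbers leaning in its favour: they put C6-Br3 ahead, though not by enough on every measure for a firm call.

And what of the shape of the path? The forecast that the path would run in one stage holds: the path runs in one stage.

Now we go on to N9-C6 and C6-Br3 once more. 97% into the stretch of the path in which the bonds change, the electronic energy at B3LYP-D3(BJ)/ma-def2-SVP (with p functions on hydrogen) in a conductor-like polarizable continuum model of acetonitrile stands at 14.0 kcal/mol below the complex of the two partners; N9-C6 is 1.63 Å long (bond order 0.85), C6-Br3 is 2.90 Å long (0.05).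

At 97% of that stretch the path is not yet at its end: the energy there lies 9.3 kcal/mol above the minimum at the product end of the path. The step carries a -23.3 kcal/mol reaction energy in electronic energy between the minima at the two ends of the path at B3LYP-D3(BJ)/ma-def2-SVP (with p functions on hydrogen) in a conductor-like polarizable continuum model of acetonitrile.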